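`O=c1o[cH:9][cH:4][cH:2][cH:6]1.C1CC1[CH:8]=[CH2:1]>>O=C1O[C@@H:9]2[CH:4]=[CH:2][C@H:6]1[C@@H:8](C1CC1)[CH2:1]2`

`O=c1o[cH:9][cH:4][cH:2][cH:6]1.C[Si](C)(C)O[CH:8]=[CH2:1]>>C[Si](C)(C)O[C@H:8]1[C@@H:6]2C(=O)O[C@@H:9]([CH:4]=[CH:2]2)[CH2:1]1`

The two reactions shown share their class: either one, taken from left to right as drawn, is a Diels-Alder reaction of a 2-pyrone with an alkene.

The cyclopropyl member and the trimethylsiloxy member start from the same pyrone, whose six-membered ring runs from the carbonyl carbon through the ring oxygen to C9, C4, C2 and C6. In both, the partner is an alkene with a methylene end, C1, doubly bonded to C8. Each left-hand side holds these two separate molecules, and each right-hand side holds one bridged bicyclic molecule. The right-hand side has two bonds that the left-hand side lacks, C6-C8 and C9-C1. They close a six-membered carbon ring through C6, C2, C4, C9, C1 and C8, and the carbonyl carbon and ring oxygen span C6 and C9 as a bridge. No pair of bonded atoms is parted. C6-C2 drops to a single bond, C4-C9 drops to a single bond, C8-C1 drops to a single bond, and C2-C4 rises to a double bond. The one group that is changed stands directly on C8, an atom whose bonds change, on both sides: a cyclopropyl ring, joined through a ring carbon, in the cyclopropyl member, and a trimethylsiloxy group, joined through its oxygen, in the trimethylsiloxy member.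

Structures are not part of the comparison: reactants and products are those optimised at B3LYP-D3(BJ)/def2-SVP for both levels; lower means further towards the negative; at 1.0 kcal/mol or less apart, two reaction energies are too close to call; either member's reaction energy is a difference between the separate, relaxed molecules of the two sides: right-hand side less left-hand side; the reaction energies compared are electronic ones, for the gas phase. The cyclopropyl member has a reaction energy of -25.6 kcal/mol at B3LYP-D3(BJ)/def2-SVP, the trimethylsiloxy member one of -24.7 kcal/mol; neither is named as the lower, since 0.9 kcal/mol is too close to call. The cyclopropyl member's reaction energy at ωB97M-V/def2-TZVP amounts to -30.7 kcal/mol, the trimethylsiloxy member's to -29.5 kcal/mol: a difference of 1.2 kcal/mol, and the cyclopropyl member lies lower. The trimethylsiloxy member's reaction energy less the cyclopropyl member's equals the energy of an exchange on paper, in which the trimethylsiloxy member's reaction runs forwards and the cyclopropyl member's backwards. From B3LYP-D3(BJ)/def2-SVP to ωB97M-V/def2-TZVP, -5.1 kcal/mol is the shift of the cyclopropyl member's reaction energy and -4.8 kcal/mol that of the trimethylsiloxy member's; the difference was +0.9 kcal/mol and becomes +1.2 kcal/mol: a change of 0.3 kcal/mol. For this class the count runs over 178 pairs, which draw on 125 reactions: a pair's difference changes by a median of 0.6 kcal/mol, against 5.2 kcal/mol for a reaction energy alone, both as sizes; in eight pairs out of ten the change is 1.3 kcal/mol or less; a lower member is named at B3LYP-D3(BJ)/def2-SVP in 124 pairs; at ωB97M-V/def2-TZVP that member stays lower in 101, gives way in none, and the call is too close in 23; the pairs counted for the class include this pair. On a further pair from this class, carry the difference at B3LYP-D3(BJ)/def2-SVP over unchanged; eight times out of ten the difference at ωB97M-V/def2-TZVP lies within 1.3 kcal/mol of that; of the 124 ranked pairs the ranking survives in 101; one reaction energy alone shifts by 5.2 kcal/mol in the median, at least double the 0.6 kcal/mol of a difference; the accuracy of either level is not what these counts test. Carried over unchanged, this pair's difference would be off by 0.3 kcal/mol, within the 1.3 kcal/mol allowed; the call is too close at B3LYP-D3(BJ)/def2-SVP; at ωB97M-V/def2-TZVP the lower reaction energy belongs to the cyclopropyl member.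

How often such an estimate holds was counted on some computed cases of the class; for further cases it may hold less often.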